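`C[CH:2]=[O:5].N#C[N:9]=[CH2:3]`

Let me trace the ring in which the bonds change. At the saddle point the reacting atoms form a ring of five: H2, C2, O5, C3, N9. I start from the two molecules, `C[CH:2]=[O:5]` and `N#C[N:9]=[CH2:3]`. H2 sits on the carbonyl carbon C2. O5 is double-bonded to C2. In the other molecule C3 is a methylene end, double-bonded to N9, and N9 carries the cyano group.

Now the product, `C/[C-:2]=[O+:5]/[CH2:3][NH:9]C#N`. O5-C3 forms. H2-N9 forms. C2-H2 breaks. C3-N9 drops to a single bond. As drawn, C2 ends with a negative formal charge and O5 with a positive one. I commit to that: two new bonds, one broken bond, all in the same step.

Next I need energies, and with them a convention. Here the level is B3LYP-D3(BJ)/def2-SVP in the gas phase and the energies are given in electronic energy, unless something else is named; a barrier is counted from the separated molecules. The saddle point and the minima on both sides were optimised there; every other level is a single point on those geometries.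

What is open? How high is the climb? How much does the number move when the level changes? What does the dispersion term do to it?

I take the dispersion term to begin with: at B3LYP-D3(BJ)/def2-SVP, in electronic energy, the D3(BJ) dispersion term lowers the barrier, counted from the separated molecules, by 3.1 kcal/mol. Then I change level, and going from B3LYP-D3(BJ)/def2-SVP to ωB97M-V/def2-TZVP//B3LYP-D3(BJ)/def2-SVP, in electronic energy in the gas phase, raises the barrier, counted from the separated molecules, by 1.3 kcal/mol.

Now the barriers themselves. The calculation finds that on the geometries optimised at B3LYP-D3(BJ)/def2-SVP, the saddle point's and those of the minima on both sides, the barrier in electronic energy above the separated molecules in the gas phase comes to 32.8 kcal/mol at B3LYP-D3(BJ)/def2-SVP, 35.9 kcal/mol at B3LYP/def2-SVP and 34.1 kcal/mol at ωB97M-V/def2-TZVP.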